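`[CH2:7]=[CH2:9].Clc1ccc([C:6](=[O:4])[O:8][OH:10])cc1>>[CH2:7]1[CH2:9][O:10]1.Clc1ccc([C:6]([OH:4])=[O:8])cc1`

`[CH2:7]=[CH2:9].C1CCC([C:6](=[O:4])[O:8][OH:10])C1>>[CH2:7]1[CH2:9][O:10]1.C1CCC([C:6]([OH:4])=[O:8])C1`

The two reactions shown share their class: either one, taken from left to right as drawn, is an epoxidation of an alkene by a peracid (the Prilezhaev reaction).

Ethene stands on the left-hand side of both reactions, and oxirane, a three-membered ring of two carbons and one oxygen, stands on the right-hand side of both. Beside the ethene, the 4-chlorophenyl member and the cyclopentyl member each have a peracid, in which C6 carries a doubly bonded O4 and a singly bonded O8, and O8 is joined to O10, which bears H10. Beside the oxirane, each member has a carboxylic acid, in which C6 carries a doubly bonded O8 and a singly bonded O4, which now bears the former H10. The right-hand side has three bonds that the left-hand side lacks: C7-O10, C9-O10 and H10-O4. O10-H10 and O10-O8 are gone. C7-C9 drops to a single bond, C6-O4 drops to a single bond, and O8-C6 rises to a double bond. The one group that is changed is the group on C6: 4-chlorophenyl in the 4-chlorophenyl member, cyclopentyl in the cyclopentyl member. On both sides it is bonded directly to C6, an atom whose bonds change. On the left-hand side, C6 and O8 stand between it and O10. On the right-hand side, it belongs to the acid, a molecule apart from the oxirane that holds C7, C9 and O10.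

Neither the kind of energy nor the medium changes: each number is an electronic reaction energy in the gas phase; at neither level is a structure relaxed again: reactants and products stand as optimised at B3LYP-D3(BJ)/def2-SVP; lower means more negative or less positive, and a lower member is named only where the two differ by more than 1.0 kcal/mol; one definition serves both members: right-hand side less left-hand side, taken between the separate, relaxed molecules of the two sides.

At B3LYP-D3(BJ)/def2-SVP, -47.1 kcal/mol is computed as the reaction energy of the 4-chlorophenyl member, -45.8 kcal/mol as that of the cyclopentyl member: a difference of 1.3 kcal/mol, and the 4-chlorophenyl member lies lower.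

For the reaction energy at ωB97M-V/def2-TZVP the calculation returns -48.8 kcal/mol for the 4-chlorophenyl member and -47.4 kcal/mol for the cyclopentyl member; the 4-chlorophenyl member's reaction energy is the lower of the two, by 1.4 kcal/mol.

On paper, the cyclopentyl member's reaction forwards and the 4-chlorophenyl member's backwards add up to an exchange, whose energy is the cyclopentyl member's reaction energy less the 4-chlorophenyl member's.

On going from B3LYP-D3(BJ)/def2-SVP to ωB97M-V/def2-TZVP the reaction energy of the 4-chlorophenyl member shifts by -1.7 kcal/mol, the one of the cyclopentyl member by -1.6 kcal/mol; that takes the difference from +1.3 kcal/mol to +1.4 kcal/mol: a change of 0.1 kcal/mol.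

From 492 reactions of this class 756 pairs were formed and counted: by size, reaction energies shift by 1.8 kcal/mol in the median and differences change by 0.2 kcal/mol; eight in ten differences change by no more than 0.5 kcal/mol; ranking is possible at B3LYP-D3(BJ)/def2-SVP for 418 pairs: at ωB97M-V/def2-TZVP the ranking comes out the same in 390, opposite in none, too close to call in 28; the pairs counted for the class include this pair.

If a pair is a new one of this class, the difference at B3LYP-D3(BJ)/def2-SVP is kept as the estimate at ωB97M-V/def2-TZVP, with 0.5 kcal/mol either way covering eight cases out of ten; the lower member stays the lower in 390 of 418 pairs that can be ranked; for a single reaction energy the median shift is 1.8 kcal/mol: at least twice a difference's 0.2 kcal/mol; agreement between the two settings is counted; the accuracy of either level is a separate matter.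

This pair: a change of 0.1 kcal/mol in the difference, within the 0.5 kcal/mol that covers eight pairs in ten; and the 4-chlorophenyl member keeps the lower reaction energy from B3LYP-D3(BJ)/def2-SVP to ωB97M-V/def2-TZVP.

How often such an estimate holds was counted on some computed cases of the class; for further cases it may hold less often.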